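How high is the barrier here? Turn to the drawing.

`C1C[C@H](n2c[cH:1][c:5]([NH:3][C:2](=[O:7])[CH:6]=C(C)C)nc2=O)O[C@H](C)[C@H]1O`

You can see that C2-N3 joins the carbonyl carbon C2 to N3, which also carries H3 and, through C5, the pyrimidinone ring. C2 also holds O7 and the alkenyl carbon C6. What happens here is a rotation around the carbon-nitrogen bond of an N-aryl amide. Which groups change sides? C5 and H3 trade places: C5 is on the side of O7 in the first minimum, H3 in the second minimum. The neural network potential OrbMol v2 supplied coordinates and energies.

The forecaster, given the kind of step, the drawing and a short note on the start, and no number, reasoned that the lone pair on N3 was shared two ways, into the carbonyl and through C5 into the electron-poor ring, and that the alkenyl group on C2 weakened the amide bond further. In the first minimum the forecaster saw the usual arrangement, with H3 opposite O7, the ring beside O7 and a weak contact between the hydrogen on C1 and O7, and judged that form well stabilised. At the saddle point the lone pair left the carbonyl but could still feed the ring, which led the forecaster to place the barrier somewhat below that of ordinary amides, near that of anilides. The second minimum pressed the ring against the alkenyl group at C6, lost the contact to O7 and aligned the dipoles less well, and a ring nitrogen facing the hydrogen on C6 offered only a little recovery, so the forecaster put this form above the start. The forecaster also pictured C2-N3 as short at the start and stretched at the saddle as its double-bond character went, with the nitrogen pyramidalising slightly.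

What came out? Barriers start from the starting minimum, as gas-phase electronic energy. The molecule makes a climb of 5.4 kcal/mol to the saddle point. The barrier is that of a single initial conformer. For the barrier the forecast stood at 14.0 kcal/mol, 8.6 kcal/mol too high. Where does the path end? The end lies 5.6 kcal/mol below the start. Its partner is a return barrier of 11.0 kcal/mol. The guess for end minus start, 5.0 kcal/mol, came out 10.6 kcal/mol too high.

What happens along the moving bond? C2-N3 is 1.41 Å in the first minimum, 1.46 Å in the transition state and 1.41 Å in the second minimum. The guess of 1.44 Å for the axis at the saddle point proved 0.02 Å too short. How far does the turn go? The dihedral angle O7-C2-N3-H3 goes from about 170° in the first minimum to 92° at the saddle and to about 0° in the second minimum. At the saddle point the dihedral angle O7-C2-N3-C5 comes to -65°; it is about -5° in the first minimum and about -175° in the second minimum. What does N3 do? At the saddle point the angle sum at N3 comes to about 355°; it is 360° in the first minimum and 360° in the second minimum. Is this the only path for the bond? Only one of the two ways over the top was followed.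

What about the bonds around C2? In the first minimum C2-O7 is 1.21 Å, at the transition state 1.20 Å, in the second minimum 1.22 Å. C2-C6 is 1.48 Å in the first minimum, 1.46 Å in the transition state and 1.47 Å in the second minimum. How does the ring sit on N3? The departure from flat about N3-C5 is about 10° in the first minimum, about 15° at the saddle point and about 5° in the second minimum. OrbMol v2 was fitted to ωB97M-V/def2-TZVPD.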